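`C/[CH:7]=[N:3]\N.N[CH2:1][NH2:6]`

I start with the ring. Six reacting atoms form it at the transition state: C1, H1, N3, C7, H6 and N6. I walk round it once. From C1 I pass to H1, from H1 to N3, from N3 to C7, from C7 to H6, from H6 to N6, and from N6 back to C1.

Now the reaction as drawn: `C/[CH:7]=[N:3]\N.N[CH2:1][NH2:6]>>[H]/[N:6]=[CH:1]/N.C[CH2:7][NH:3]N`.

I read the left side. In `C/[CH:7]=[N:3]\N`, C7 carries a methyl group and a double bond to N3, and N3 carries an amino group. In `N[CH2:1][NH2:6]`, C1 stands between two nitrogens, N6 and the nitrogen of an amino group. C1 carries H1 and one other hydrogen. N6 carries H6 and one other hydrogen.

Then the right side. In `[H]/[N:6]=[CH:1]/N`, C1 and N6 share a double bond. In `C[CH2:7][NH:3]N`, C7 and N3 share a single bond, with the former H6 on C7 and the former H1 on N3. So H1 goes from C1 to N3, and H6 goes from N6 to C7. Both hydrogens come from one molecule and both end up on the other.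

I list the changes. Two bonds form: H6-C7 and H1-N3. Two break: N6-H6 and C1-H1. C1-N6 rises to a double bond. C7-N3 drops to a single bond. That list is settled.

Next I fix my terms. Unless something else is named, an energy here is an electronic energy at B3LYP-D3(BJ)/def2-SVP in the gas phase, and a barrier is counted from the complex of the two partners. Also, by bond order is meant the Wiberg bond order in the IAO basis. Along the path the bonds change in one stage.

I follow the four bonds to hydrogen, H6-C7, H1-N3, N6-H6 and C1-H1, and I stop on the climb. At 26% of the stretch of the path in which the bonds change the electronic energy at B3LYP-D3(BJ)/def2-SVP in the gas phase is 27.6 kcal/mol above the complex of the two partners, with H6-C7 at 1.78 Å (bond order 0.08), H1-N3 at 1.59 Å (0.13), N6-H6 at 1.03 Å (0.85), C1-H1 at 1.10 Å (0.80).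

Where does the transition state lie? The transition state lies at 52% of the stretch of the path in which the bonds change. Judged by how far the bond changes have come, the transition state is central.

I stay at that saddle point and take the bonds in pairs. Of the two breaking bonds, which has come further there? At the transition state, C1-H1 is further along than N6-H6.

And the two forming bonds, H1-N3 and H6-C7? At the transition state, H6-C7 is less advanced than H1-N3.

How high does the path go? The calculation gives a barrier in electronic energy above the complex of the two partners at B3LYP-D3(BJ)/def2-SVP in the gas phase that comes to 49.7 kcal/mol. Beside it stands a barrier in electronic energy above the complex of the two partners at ωB97M-V/def2-TZVP//B3LYP-D3(BJ)/def2-SVP in the gas phase that comes to 59.4 kcal/mol.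

I go on along the path and look at the same four bonds, with the former H6 now on C7 and the former H1 on N3. At 98% of the stretch of the path in which the bonds change the electronic energy at B3LYP-D3(BJ)/def2-SVP in the gas phase is 17.0 kcal/mol above the complex of the two partners, with H6-C7 at 1.10 Å (bond order 0.86), H1-N3 at 1.01 Å (0.88), N6-H6 at 1.75 Å (0.08), C1-H1 at 1.91 Å (0.04).

The point at 98% of that stretch is not the path's end: its energy stands 23.6 kcal/mol above the minimum at the product end of the path. For the step I take a reaction energy in electronic energy between the minima at the two ends of the path at B3LYP-D3(BJ)/def2-SVP in the gas phase that comes to -6.6 kcal/mol.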